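`CCC(=O)c1ccc(-[c:7]2[n:3][s:1][c:6](=O)[o:9]2)cc1`

The reactant is a five-membered ring holding sulfur, nitrogen, oxygen and two carbons. C7 bears a benzene ring whose para position carries an ethyl ketone. C6 carries a carbonyl oxygen and stands between S1 and O9, while N3 links C7 to S1. The step as drawn is `CCC(=O)c1ccc(-[c:7]2[n:3][s:1][c:6](=O)[o:9]2)cc1>>CCC(=O)c1ccc([C:7]#[N+:3][S-:1])cc1.O=[C:6]=[O:9]`. The step drawn here, read from left to right, is a loss of carbon dioxide from a 1,3,4-oxathiazol-2-one to a nitrile sulfide. Two bonds break: C7-O9 and S1-C6. C7-N3 is drawn as a triple bond in the product, and C6-O9 rises to a double bond.

The forecaster reasoned that the barrier would depend on how far both bonds must stretch before the products begin to pay back. The aryl ring on C7 should delocalise the dipolar charge of the developing product, and the para ketone should work weakly against the ring opening. The forecaster judged that the ring would need real heating to come apart. It also judged the products to pair a very stable triatomic with a reactive dipole of high energy, and it expected the step to cost energy overall.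

Heights need a convention: unless something else is named, an energy here is an electronic energy at ωB97M-V/def2-TZVP on geometries from B3LYP-D3(BJ)/def2-SVP in the gas phase, and a barrier is counted from the reactant at its lowest located minimum. For the saddle point, the calculation gives a 42.4 kcal/mol barrier in electronic energy above the reactant at its lowest located minimum at ωB97M-V/def2-TZVP//B3LYP-D3(BJ)/def2-SVP in the gas phase. The blind forecast of 33.0 kcal/mol for the barrier in electronic energy above the reactant at its lowest located minimum at ωB97M-V/def2-TZVP//B3LYP-D3(BJ)/def2-SVP in the gas phase was 9.4 kcal/mol too low.

The same saddle point can be quoted in other kinds of energy. Zero-point energy comes first: going from electronic energy to electronic energy with zero-point energy at B3LYP-D3(BJ)/def2-SVP in the gas phase lowers the barrier, counted from the reactant at its lowest located minimum, by 2.1 kcal/mol, which leaves a 40.3 kcal/mol barrier in electronic energy with zero-point energy above the reactant at its lowest located minimum at ωB97M-V/def2-TZVP//B3LYP-D3(BJ)/def2-SVP in the gas phase. The enthalpy of activation is the heat content of the saddle point minus that of the reactant, with vibrational and thermal terms counted in. Next comes a 40.8 kcal/mol barrier in enthalpy above the reactant at its lowest located minimum at ωB97M-V/def2-TZVP//B3LYP-D3(BJ)/def2-SVP in the gas phase. The harmonic treatment yields a 39.1 kcal/mol barrier in free energy (harmonic, 1 atm) above the reactant at its lowest located minimum at ωB97M-V/def2-TZVP//B3LYP-D3(BJ)/def2-SVP in the gas phase. On the molar standard state, that treatment yields a 39.1 kcal/mol barrier in free energy (harmonic, 1 M) above the reactant at its lowest located minimum at ωB97M-V/def2-TZVP//B3LYP-D3(BJ)/def2-SVP in the gas phase. The low-mode treatment yields a 39.5 kcal/mol barrier in free energy (low modes after Grimme, 1 atm) above the reactant at its lowest located minimum at ωB97M-V/def2-TZVP//B3LYP-D3(BJ)/def2-SVP in the gas phase. On the molar standard state, it yields a 39.5 kcal/mol barrier in free energy (low modes after Grimme, 1 M) above the reactant at its lowest located minimum at ωB97M-V/def2-TZVP//B3LYP-D3(BJ)/def2-SVP in the gas phase.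

The count also needs a starting point. The minimum at the reactant end of the path serves as one of its own, and from there the calculation finds a 42.4 kcal/mol barrier in electronic energy above the minimum at the reactant end of the path at ωB97M-V/def2-TZVP//B3LYP-D3(BJ)/def2-SVP in the gas phase.

The last question is where the step leads. The path has a reaction energy in electronic energy between the minima at the two ends of the path at B3LYP-D3(BJ)/def2-SVP in the gas phase that comes to 8.4 kcal/mol. It also has a reaction energy in electronic energy between the minima at the two ends of the path at ωB97M-V/def2-TZVP//B3LYP-D3(BJ)/def2-SVP in the gas phase that comes to 17.7 kcal/mol. The step carries a reaction energy in electronic energy between the separate, relaxed molecules of the two sides at ωB97M-V/def2-TZVP//B3LYP-D3(BJ)/def2-SVP in the gas phase that comes to 22.1 kcal/mol. The blind forecast of 10.0 kcal/mol for the reaction energy in electronic energy between the separate, relaxed molecules of the two sides at ωB97M-V/def2-TZVP//B3LYP-D3(BJ)/def2-SVP in the gas phase was 12.1 kcal/mol too low.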